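The forecaster could see the two structures and the bonds that change, and it could see no number from any calculation. The reaction, with labels on the reacting atoms, stands like this: `CC(C)/[CH:8]=[S+:3]/[O-:5].c1cc([CH:2]=[CH2:4])co1>>CC(C)[C@H:8]1[S:3][O:5][CH2:4][C@H:2]1c1ccoc1`.

As drawn, from left to right, this step is a 1,3-dipolar cycloaddition of a sulfine (a thiocarbonyl oxide) to an alkene.

Partner A is `CC(C)/[CH:8]=[S+:3]/[O-:5]`, which bears S3, O5 and C8, and partner B is `[CH2:4]=[CH:2]c1ccoc1`, which bears C2 and C4.

What can be read off the drawing? Two bonds form, C8-C2 and O5-C4. C8-S3 and C2-C4 each drop to a single bond. In the product, the atoms C8, S3, O5, C4 and C2 make a five-membered ring. C8 carries the isopropyl group, C2 carries the furan ring, and C4 is a methylene end. The furan ring itself keeps all its drawn bonds and ends as a substituent on the new ring.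

How would the two new contacts compare? The forecaster reasoned that C8 was the electrophilic end of the dipole. It thought that the furan ring would stabilise a partial charge developing on C2. The forecaster judged O5 to be the harder end of the dipole and C4 to be a plain methylene. So the forecaster expected C8-C2 to stand near a typical forming-bond distance, with O5-C4 considerably longer.

How high should the barrier be? The forecaster thought that the vinylfuran was reasonably electron-rich and that the sulfine was a moderately reactive dipole. It expected neither a very low nor a high barrier.

Where should the saddle point lie along the path? The forecaster reasoned that both new bonds would still be long at that point. It argued that the ring would still be far from closed. The forecaster concluded that the transition state would be central.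

Now the calculation, and the plainest question of all: how many stages does the path have? The path runs in one stage.

How long are the two contacts at the saddle point? The optimised structure has C8-C2 measuring 2.29 Å at the transition state. The forecast of 2.22 Å for C8-C2 is 0.07 Å shorter than the calculated value and counts as a hit.

The carbon-oxygen contact comes next, with O5-C4 measuring 2.02 Å. On this distance, the forecast of 2.50 Å for O5-C4 is 0.48 Å longer than the calculated value. The guess that O5-C4 would be considerably longer than C8-C2 does not hold: O5-C4 is the shorter contact. For scale, the closed ring has C8-C2 measuring 1.56 Å at the product end of the path and O5-C4 measuring 1.43 Å.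

What does the climb cost? Unless something else is named, an energy here is an electronic energy at ωB97M-V/def2-TZVP on geometries from B3LYP-D3(BJ)/def2-SVP in the gas phase, and a barrier is counted from the separated molecules. The bending of the two partners is the place to begin. The electronic distortion energy of partner B at B3LYP-D3(BJ)/def2-SVP in the gas phase, 8.2 kcal/mol, is smaller than that of partner A, 14.3 kcal/mol. The 14.3 kcal/mol of electronic energy to distort partner A, the 8.2 kcal/mol of electronic energy to distort partner B and the electronic interaction energy of -14.7 kcal/mol between them add up to the barrier of 7.8 kcal/mol in electronic energy above the separated molecules at B3LYP-D3(BJ)/def2-SVP in the gas phase. For the barrier itself, the calculation arrives at a barrier in electronic energy above the separated molecules at ωB97M-V/def2-TZVP//B3LYP-D3(BJ)/def2-SVP in the gas phase that comes to 19.4 kcal/mol. The blind forecast of 18.0 kcal/mol for the barrier in electronic energy above the separated molecules at ωB97M-V/def2-TZVP//B3LYP-D3(BJ)/def2-SVP in the gas phase lies 1.4 kcal/mol under the calculated value and counts as a hit. The step as a whole has a -33.7 kcal/mol reaction energy in electronic energy between the separate, relaxed molecules of the two sides at ωB97M-V/def2-TZVP//B3LYP-D3(BJ)/def2-SVP in the gas phase.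

Which way does electron density move between the partners? Partner B brings the HOMO of partner B at -6.1 eV at B3LYP-D3(BJ)/def2-SVP, and partner A brings the LUMO of partner A at -1.9 eV at B3LYP-D3(BJ)/def2-SVP. The gap from the HOMO of partner A to the LUMO of partner B at B3LYP-D3(BJ)/def2-SVP, 6.1 eV, is larger than the gap from the HOMO of partner B to the LUMO of partner A at B3LYP-D3(BJ)/def2-SVP, 4.2 eV. By bond order is meant the Wiberg bond order in the IAO basis, by charge the IAO charge, at B3LYP-D3(BJ)/def2-SVP. Partner B has given up 0.06 e of charge at the transition state, and partner A has taken up 0.06 e of charge at the transition state.

How far have the bonds come at the saddle point? The two new contacts have a C8-C2 bond order of 0.35 at the transition state and an O5-C4 bond order of 0.41. Beside these stand a C8-S3 bond order of 1.31, a C2-C4 bond order of 1.45 and an S3-O5 bond order of 1.11. C8-C2 has made 36% of its change in bond order, and O5-C4 has made 41% of its change in bond order. The two forming bonds have made 39% of their change in bond order on average, and the structure has a synchronicity of 0.93 at the transition state.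

That leaves the position of the saddle point on the path. The blind forecast that the transition state would be central does not hold: the saddle point is early.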